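Start with the groups on the reacting atoms, as drawn: `C/[C:6](=[N:5]\C(F)F)[O:1][c:3]1ccccc1>>C[C:6]([N:5](C(F)F)[c:3]1ccccc1)=[O:1]`. The step drawn here, read from left to right, is a Chapman rearrangement. The reactant is an imidate. C6 carries a methyl group, a double bond to N5 and a single bond to O1. O1 links C6 to C3, and C3 is the ring carbon of a phenyl group with no other substituent. Besides its double bond to C6, N5 has one further bond, to a difluoromethyl group, whose carbon bears two fluorines and one hydrogen. The old and new partners of C3, O1 and N5, are both bonded to C6, in the reactant and in the product. C3 passes from O1 to N5: C3-O1 breaks and C3-N5 forms. In the same step, O1-C6 rises to a double bond and C6-N5 drops to a single bond. The product is an amide with O1 as its carbonyl oxygen, and N5 is bonded to three carbons: C3, C6 and the carbon of the difluoromethyl group. Neither structure carries a formal charge. All barriers rest on electronic energies from B3LYP-D3(BJ)/def2-SVP; every barrier is taken from the reactant at its lowest located minimum; the structures are the gas-phase ones throughout, and a solvent model is laid on them in single-point calculations. For this step the calculation gives a barrier of 43.2 kcal/mol in the gas phase and of 42.5 kcal/mol in a conductor-like polarizable continuum model of acetonitrile, a shift of -0.7 kcal/mol with the change of medium. Looking at all 151 counted steps of this class, the shifts centre on a median of -2.1 kcal/mol, with eight of ten inside -3.5 kcal/mol to -1.1 kcal/mol; this step belongs to those counted and lies above that span. With a further step of the class in view, to get the barrier in the conductor-like model of acetonitrile, take 2.1 kcal/mol off the one in the gas phase; the margin on that is 1.4 kcal/mol (so far does the span reach from its median); what the margin covers is the shift's spread among the counted steps, not a model's error; the margin of this class is larger than half of its median shift (1.4 kcal/mol against 2.1 kcal/mol): in eight of ten counted steps the barrier shifts the same way, by -3.5 kcal/mol at one end and -1.1 kcal/mol at the other. This step's barrier by the rule is 43.2 kcal/mol less 2.1 kcal/mol, which is 41.1 kcal/mol; the barrier computed in the conductor-like model of acetonitrile is 42.5 kcal/mol, a distance of 1.4 kcal/mol, inside the margin; had nothing been taken off, only 0.7 kcal/mol would lie between the two: this step is served better without the rule; a step past the span's end nearer the median may still be inside the margin, which goes by the longer side.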